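Start with the groups on the drawing: `O=CC/[C:3]([CH2:8]C=O)=[O+:6]/[O-:9]>>O=CC/[C:3](=[CH:8]/C=O)[O:6][OH:9]`. On the left stands `O=CC[C:3]([CH2:8]C=O)=[O+:6][O-:9]`. Its central carbon, C3, carries two arms of the same make-up, each a methylene with a formyl group on it, and C3 is double-bonded to O6. O6 bears the formal positive charge and is joined to O9, the end oxygen, which bears the formal negative charge. One of the two methylene carbons is C8, and H8 is one of its two hydrogens. C8 stands between C3 and a formyl carbon, with that formyl group directly on it. The other arm carries no labelled atom and is drawn the same on both sides. On the right stands `O=C/[CH:8]=[C:3](/CC=O)[O:6][OH:9]`. No formal charges remain there: C3 carries a chain of O6 and O9 that ends in H8, a hydroperoxide group, and C8 keeps its formyl group and one hydrogen.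

The step drawn here, read from left to right, is a 1,4-shift of a hydrogen from the syn alkyl group of a carbonyl oxide to its end oxygen.

Now trace the atoms. H8 starts on C8 and ends on O9, which is the whole of the traffic in atoms. The H8-C8 bond breaks and the H8-O9 bond forms. Two drawn bonds change their order in the same step: C8-C3 rises to a double bond, and C3-O6 drops to a single bond. The oxygen chain stays in place, with O6 on C3 and O9 on O6, and the carbon chain is the same on both sides. The formyl group on C8 stands on a methylene on the left and on a carbon of the new double bond on the right. The second arm stands on C3 throughout, a methylene with its formyl group, and on the right it sits beside that new double bond. At the saddle point the shape is s-trans: the non-reacting carbonyl group on C8 has its oxygen on the side of its bond to C8 away from the forming double bond C8-C3.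

At B3LYP-D3(BJ)/def2-SVP in the gas phase: electronic energies, counted from the minimum at the reactant end of the path; a bond's progress is the share made of its change in Wiberg bond order between the path's two ends. 12.3 kcal/mol up to the saddle point, -21.6 kcal/mol from end to end of the path. The saddle point in numbers: H8-O9 1.37 Å (bond order 0.36) and H8-C8 1.34 Å (bond order 0.49). On the mean the two forming and breaking bonds have come 43% of their way at the saddle point; the 54 steps of its class computed alike show a median of 44%, eight of ten between 42% and 48%: this step lies at the lower edge of that span, within a point of its end. Of these steps the half with a reaction energy of -17.3 kcal/mol or under has its saddle points at a median of 43%, the other half at 46%: 3 points apart, the more downhill half the less far along, but step by step the tie is weak (a correlation of +0.27 between reaction energy and progress; under +0.50): in this class the two halves do not part clearly; this step is of the more downhill half. Three classes, computed alike and ordered by their median reaction energies, each with that median and, behind it, the median of how far the bonds have come at its saddle points: 204 steps of the kind a 1,3-dipolar cycloaddition of an azide to an alkyne: -66.6 kcal/mol, 22%; this step's own class, 54 steps: -17.3 kcal/mol, 44%; 213 steps of the kind a 1,5-shift of an acyl group between the two oxygens of an enol ester of a 1,3-dicarbonyl compound: +0.2 kcal/mol, 50%. A next step of this step's class has 4 points to allow for around the class's median: eight of ten or more of its steps keep within that.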